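`Clc1cccc([C@H:5]2[CH:2]=[CH:4][CH2:3][N:1]=[N:9]2)c1`

A meta-chlorophenyl group and one hydrogen sit on C5, and C5 is bonded to N9 and to C2. C3 is a methylene carbon bonded to N1 and to C4. N1 and N9 are joined by a double bond, as are C2 and C4. The reactant is a ring of six members, four carbons and two nitrogens. It is drawn as `Clc1cccc([C@H:5]2[CH:2]=[CH:4][CH2:3][N:1]=[N:9]2)c1` for the E-alkene path and as `Clc1cccc([C@@H:5]2[CH:2]=[CH:4][CH2:3][N:1]=[N:9]2)c1` for the Z-alkene path, and the two drawings differ in the sense of the stereocentre at C5 and in nothing else. They are mirror images, and either enantiomer can take either path. The chlorine stands on a carbon of the aryl ring, and that carbon is none of the labelled atoms.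

The list of changing bonds is shared by both paths. C5-N9 breaks and C3-N1 breaks, so the ring opens and N1 and N9 leave as dinitrogen. N1-N9 rises to a triple bond, C5-C2 rises to a double bond, C4-C3 rises to a double bond and C2-C4 drops to a single bond, which leaves a diene running from C5 to C3 with the aryl group on C5. The E-alkene path is written `Clc1cccc([C@H:5]2[CH:2]=[CH:4][CH2:3][N:1]=[N:9]2)c1>>Clc1cccc(/[CH:5]=[CH:2]/[CH:4]=[CH2:3])c1.[N:1]#[N:9]`, and the Z-alkene path is written `Clc1cccc([C@@H:5]2[CH:2]=[CH:4][CH2:3][N:1]=[N:9]2)c1>>Clc1cccc(/[CH:5]=[CH:2]\[CH:4]=[CH2:3])c1.[N:1]#[N:9]`. The two go by the name of their diene: the aryl group and C4 stand trans across C5-C2 in `C=C/C=C/c1cccc(Cl)c1` and cis across it in `C=C/C=C\c1cccc(Cl)c1`.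

From the structures alone, the forecaster reasoned that the whole difference would rest on the substituent at C5. The forecaster pictured a puckered cyclic transition state with the aryl group either pseudoequatorial or pseudoaxial. A pseudoequatorial aryl group would rotate outward as its bond to N9 stretched and would become the E substituent. It would already lie nearly coplanar with the forming diene, and its conjugation could assist the bond breaking. The pseudoaxial arrangement was expected to deliver the Z-alkene. That arrangement should force the aryl ring over the forming diene and should twist it partly out of conjugation. The forecaster judged that the chlorine would leave the preference unchanged. The forecaster expected that the E-alkene path would have the lower barrier. The forecaster reasoned that the margin would be the one between an outward and an inward rotating aryl group in a ring opening of this kind.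

Unless something else is named, an energy here is an electronic energy at ωB97M-V/def2-TZVP on geometries from B3LYP-D3(BJ)/def2-SVP in the gas phase, and a barrier is counted from the reactant at its lowest located minimum. The blind forecast that the E-alkene path would have the lower barrier holds: the barrier in electronic energy above the reactant at its lowest located minimum at ωB97M-V/def2-TZVP//B3LYP-D3(BJ)/def2-SVP in the gas phase on the E-alkene path, 9.4 kcal/mol, is lower than that on the Z-alkene path, 13.2 kcal/mol. As for the size of the gap, the blind forecast of 3.0 kcal/mol for the gap by which the E-alkene path would lie below the other, both barriers taken in electronic energy above the reactant at its lowest located minimum at ωB97M-V/def2-TZVP//B3LYP-D3(BJ)/def2-SVP in the gas phase, came out 0.8 kcal/mol too small, which counts as a hit. Set side by side in the calculation, the barrier in electronic energy above the reactant at its lowest located minimum at ωB97M-V/def2-TZVP//B3LYP-D3(BJ)/def2-SVP in the gas phase of the Z-alkene path lies 3.8 kcal/mol above that of the E-alkene path. The E-alkene path is favoured over the Z-alkene path, of the paths computed.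

How far have the changing bonds come at the two saddle points? Bond orders are Wiberg bond orders in the IAO basis and charges are IAO charges, at B3LYP-D3(BJ)/def2-SVP. On the position along the path, the transition state is early in both paths. The two paths are about the same in the mean share of their change in bond order that the two breaking bonds have made, the charge on C5, the charge on C3, the charge on N1, the charge on N9 and the synchronicity, all at the transition state.

The two paths end in different dienes, each released beside dinitrogen. For these end points, the reaction energy in electronic energy between the separate, relaxed molecules of the two sides at ωB97M-V/def2-TZVP//B3LYP-D3(BJ)/def2-SVP in the gas phase on the Z-alkene path, -38.5 kcal/mol, is higher than that on the E-alkene path, -40.8 kcal/mol. A second pair of barriers comes from the method that supplied the geometries: the barrier in electronic energy above the reactant at its lowest located minimum at B3LYP-D3(BJ)/def2-SVP in the gas phase on the E-alkene path, 6.2 kcal/mol, is lower than that on the Z-alkene path, 8.6 kcal/mol.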